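In `CO[C@@H:2]1[CH2:7][C:3](C(F)(F)F)=[N:6]1>>CO/[CH:2]=[N:6]\[C:3](C(F)(F)F)=[CH2:7]`, a methoxy group and one hydrogen sit on C2, a trifluoromethyl group sits on C3, and C7, joined to both, is a methylene carbon. The reactant is a neutral four-membered ring of three carbons and one nitrogen. Its nitrogen, N6, carries no substituent and closes the ring between C2 and C3, with a single bond to C2 and a double bond to C3. C2 is a stereocentre, its four neighbours being the methoxy oxygen, the hydrogen, C7 and N6. The ring opens at C7-C2, which breaks. In the same step N6-C2 rises to a double bond, C7-C3 rises to a double bond, and C3-N6 drops to a single bond. The product is an open chain: the double bond at C2 and N6 is drawn with the methoxy oxygen and C3 on the same side, and C7 is now a methylene end on C3. The numbers of 40 reactions of our own computing, each, as drawn, a four-electron ring opening of a 1-azetine, stand together on a card (a summary in numbers, counted over reactions of one class) of this reaction's class; these reactions all start from a 1-azetine with a trifluoromethyl group at position 2 and a group at position 4; the card takes, of each reaction, the path that forms the new carbon-nitrogen double bond in the (Z) form. Energies are electronic energies at ωB97M-V/def2-TZVP//B3LYP-D3(BJ)/def2-SVP in the gas phase; a barrier counts from the minimum at the reactant end of the path. On the card the middle eight tenths of the barriers run from 36.0 kcal/mol to 41.2 kcal/mol, around a median of 39.2 kcal/mol. With each member left out in turn, the median of the others misses its barrier by 1.6 kcal/mol on the mean and comes within two kcal/mol for 72% of them. Without this reaction in the count the card's median, its estimate, is 39.2 kcal/mol. This reaction's barrier from the calculation itself is 36.5 kcal/mol. Held against the range that eight in ten of the card's barriers fill, this barrier lies inside it. By 2.7 kcal/mol the estimate is too high: a miss larger than the card's mean error, 1.6 kcal/mol. At the saddle point, for C7-C2 eight of ten of the card's reactions have 2.13 Å to 2.16 Å, the card estimates 2.15 Å, and the calculation gives 2.15 Å.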